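Look at the reaction as drawn: `C[Si](C)(C)Oc1c[c:6]2c(cc1F)[c:8]([C:10](=[O:2])[O-:5])[n:4][o:9]2>>C[Si](C)(C)Oc1c[c:6]([O-:9])c([C:8]#[N:4])cc1F.[C:10](=[O:2])=[O:5]`. Start at C8. It carries the carboxylate group, with C10 bonded to O2 and O5, and the formal negative charge stands on O5. Beside C8 sits N4, N4 is bonded to O9, and O9 is bonded to C6 of the benzene ring, so these atoms and one further ring carbon make up a five-membered ring. On that benzene ring you also find a trimethylsilyloxy group and a fluorine atom on neighbouring carbons.

Now look at the right-hand side. C10 stands with O2 and O5 as carbon dioxide, C8 and N4 stand as a cyano group on the ring, and O9 sits on C6 and carries the negative charge. So what must go? Two bonds break, C10-C8 and N4-O9, and no bond forms as drawn. In the same drawing O5-C10 rises to a double bond and C8-N4 rises to a triple bond.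

The step drawn here, read from left to right, is a Kemp decarboxylation, in which a 1,2-benzisoxazole-3-carboxylate loses carbon dioxide as the N-O bond breaks, drawn as one step.

Two conventions, and then we walk. What follows is electronic energy at B3LYP-D3(BJ)/ma-def2-SVP (with p functions on hydrogen) in a conductor-like polarizable continuum model of acetonitrile, with each barrier counted from the minimum at the reactant end of the path, wherever nothing else is named; the geometries were optimised in that medium too. Bond orders are Wiberg bond orders in the IAO basis.

Now take the two breaking bonds, C10-C8 and N4-O9, and hold them in view as you go along the path. 51% of the way along the stretch of the path in which the bonds change, the electronic energy at B3LYP-D3(BJ)/ma-def2-SVP (with p functions on hydrogen) in a conductor-like polarizable continuum model of acetonitrile lies 21.3 kcal/mol above the minimum at the reactant end of the path; C10-C8 measures 1.77 Å (bond order 0.55), N4-O9 measures 2.08 Å (0.41).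

Where does the transition state lie? The transition state lies at 56% of the stretch of the path in which the bonds change. How high does it stand? The calculation gives a barrier of 21.4 kcal/mol at B3LYP-D3(BJ)/ma-def2-SVP (with p functions on hydrogen) in a conductor-like polarizable continuum model of acetonitrile, in electronic energy, above the minimum at the reactant end of the path. Beside that stands a barrier of 28.8 kcal/mol at ωB97M-V/def2-TZVP//B3LYP-D3(BJ)/ma-def2-SVP (with p functions on hydrogen) in a conductor-like polarizable continuum model of acetonitrile, in electronic energy, above the minimum at the reactant end of the path.

How far have the two breaking bonds got at the transition state? At the transition state the two breaking bonds stand, on average, at 56% of their change in bond order; under 40% counts as early and over 60% as late, so it is central; the per cent of the stretch measures something else, the place on the way.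

And do C10-C8 and N4-O9 change together or one after the other? Along the path C10-C8 lags behind N4-O9. The path runs in one stage.

Go on along the path, and look again at C10-C8 and N4-O9. 75% of the way along the stretch of the path in which the bonds change, the electronic energy at B3LYP-D3(BJ)/ma-def2-SVP (with p functions on hydrogen) in a conductor-like polarizable continuum model of acetonitrile lies 17.1 kcal/mol above the minimum at the reactant end of the path; C10-C8 measures 2.03 Å (bond order 0.24), N4-O9 measures 2.31 Å (0.14). The point at 75% of that stretch is not the path's end: its energy stands 40.0 kcal/mol above the minimum at the product end of the path. Overall the step has a reaction energy of -22.9 kcal/mol at B3LYP-D3(BJ)/ma-def2-SVP (with p functions on hydrogen) in a conductor-like polarizable continuum model of acetonitrile, in electronic energy, between the minima at the two ends of the path.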